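`CC(C)(C)[C:7]1=[C:2](Cl)[CH2:8][N:3]=[N:1][CH2:4]1`

Notes to self, starting from the drawing. C7 carries a tert-butyl group and C2 carries a chlorine, and these two carbons share the double bond of the ring. C4 sits next to C7, C8 sits next to C2, and both are methylene carbons. C4 is bonded to N1 and C8 to N3, and the two nitrogens share a double bond. The drawn ring has six atoms.

The reaction as drawn: `CC(C)(C)[C:7]1=[C:2](Cl)[CH2:8][N:3]=[N:1][CH2:4]1>>CC(C)(C)[C:7]([C:2](Cl)=[CH2:8])=[CH2:4].[N:3]#[N:1]`

The step drawn here, read from left to right, is a retro-Diels-Alder loss of dinitrogen from a 3,6-dihydropyridazine to a diene.

Reading the bonds off the two sides: C8-N3 breaks and C4-N1 breaks. C8-C2 rises to a double bond and C7-C4 rises to a double bond. N1-N3 rises to a triple bond, and C2-C7 drops to a single bond.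

The forecaster reasoned that both carbon-nitrogen bonds should break in one concerted event, lengthening synchronously, with no high-energy intermediate. The barrier was thought to rest on that single pericyclic event. The forecaster argued that the stable triple bond of dinitrogen, the conjugation gained in the diene and the loss of the weak azo linkage should make the reaction energy strongly negative.

How high is the barrier, then, and which number do I mean by that? The same saddle point can be quoted in several ways, all correct, so I go through them one at a time. Unless something else is named, an energy here is an electronic energy at ωB97M-V/def2-TZVP on geometries from B3LYP-D3(BJ)/def2-SVP in the gas phase, and a barrier is counted from the reactant at its lowest located minimum.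

The bare figure is the place to begin: the calculation has a 14.5 kcal/mol barrier in electronic energy above the reactant at its lowest located minimum at ωB97M-V/def2-TZVP//B3LYP-D3(BJ)/def2-SVP in the gas phase. The blind forecast of 33.0 kcal/mol for the barrier in electronic energy above the reactant at its lowest located minimum at ωB97M-V/def2-TZVP//B3LYP-D3(BJ)/def2-SVP in the gas phase was 18.5 kcal/mol too high.

The vibrations enter with a 12.7 kcal/mol barrier in electronic energy with zero-point energy above the reactant at its lowest located minimum at ωB97M-V/def2-TZVP//B3LYP-D3(BJ)/def2-SVP in the gas phase. Next on the ladder stands a 12.8 kcal/mol barrier in enthalpy above the reactant at its lowest located minimum at ωB97M-V/def2-TZVP//B3LYP-D3(BJ)/def2-SVP in the gas phase. Then comes a 12.7 kcal/mol barrier in free energy (harmonic, 1 atm) above the reactant at its lowest located minimum at ωB97M-V/def2-TZVP//B3LYP-D3(BJ)/def2-SVP in the gas phase. Going from electronic energy to free energy (harmonic, 1 atm) at B3LYP-D3(BJ)/def2-SVP in the gas phase lowers the barrier, counted from the reactant at its lowest located minimum, by 1.8 kcal/mol.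

Low modes after Grimme: each vibration's entropy is placed between that of a harmonic oscillator and that of a free rotor, the softer the vibration the closer to the rotor, while zero-point energy and enthalpy stay harmonic. That treatment gives a 12.6 kcal/mol barrier in free energy (low modes after Grimme, 1 atm) above the reactant at its lowest located minimum at ωB97M-V/def2-TZVP//B3LYP-D3(BJ)/def2-SVP in the gas phase.

Now the standard state. The harmonic route gives a 12.7 kcal/mol barrier in free energy (harmonic, 1 M) above the reactant at its lowest located minimum at ωB97M-V/def2-TZVP//B3LYP-D3(BJ)/def2-SVP in the gas phase. The low-mode route gives a 12.6 kcal/mol barrier in free energy (low modes after Grimme, 1 M) above the reactant at its lowest located minimum at ωB97M-V/def2-TZVP//B3LYP-D3(BJ)/def2-SVP in the gas phase.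

Next question: where does the count start? The minimum at the reactant end of the path is a starting point of its own. From there the computed figure is a 14.5 kcal/mol barrier in electronic energy above the minimum at the reactant end of the path at ωB97M-V/def2-TZVP//B3LYP-D3(BJ)/def2-SVP in the gas phase.

The step ends in the diene `C=C(Cl)C(=C)C(C)(C)C` plus `N#N`. For that end the calculation has a reaction energy in electronic energy between the minima at the two ends of the path at ωB97M-V/def2-TZVP//B3LYP-D3(BJ)/def2-SVP in the gas phase that comes to -37.4 kcal/mol. Beside it stands a reaction energy in electronic energy between the minima at the two ends of the path at B3LYP-D3(BJ)/def2-SVP in the gas phase that comes to -32.5 kcal/mol. The last entry is a reaction energy in electronic energy between the separate, relaxed molecules of the two sides at ωB97M-V/def2-TZVP//B3LYP-D3(BJ)/def2-SVP in the gas phase that comes to -36.0 kcal/mol. The blind forecast of -46.0 kcal/mol for the reaction energy in electronic energy between the separate, relaxed molecules of the two sides at ωB97M-V/def2-TZVP//B3LYP-D3(BJ)/def2-SVP in the gas phase was 10.0 kcal/mol too low.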